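`C[C@H:1]1[C:5](=O)[O:2][CH2:3][CH:6]=[C:9]1F>>C/[CH:1]=[C:9](\F)[CH:6]=[CH2:3].O=[C:5]=[O:2]`

`C[C@H:1]1[C:5](=O)[O:2][CH2:3][CH:6]=[C:9]1C(F)(F)F>>C/[CH:1]=[C:9](\C(F)(F)F)[CH:6]=[CH2:3].O=[C:5]=[O:2]`

The two reactions shown share their class: either one, taken from left to right as drawn, is a retro-hetero-Diels-Alder loss of carbon dioxide from a 3,6-dihydro-2-pyranone to a diene.

The fluoro member and the trifluoromethyl member start from one skeleton: a six-membered ring with one oxygen in it and a methyl group on the ring. Reading round the ring on the left-hand side, C1 carries the methyl group and is joined to the carbonyl carbon C5, C5 to the ring oxygen O2, O2 to the methylene carbon C3, C3 to C6, C6 by a double bond to C9, and C9 back to C1. The right-hand side of each reaction holds two molecules: an open-chain diene and carbon dioxide. Of the ring bonds, C1-C5 and C3-O2 break. C5 and O2 belong to the carbon dioxide, where O2-C5 rises to a double bond. In the diene, C1-C9 and C6-C3 each rise to a double bond, and C9-C6 drops to a single bond. The one group that changes sits on C9: a fluorine atom in the fluoro member, a trifluoromethyl group in the trifluoromethyl member. C9 is itself an atom whose bonds change, and it is joined to C1, which loses C5. The group stays on C9 on the right-hand side, where C9 is the inner diene carbon between C1 and C6.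

The reaction energies compared come from the single level B3LYP-D3(BJ)/def2-SVP, for the gas phase; two reaction energies within 1.0 kcal/mol of each other are too close to call; otherwise the more negative one is named as the lower; both reaction energies are defined alike: the difference between the separate, relaxed molecules of the two sides, with the left-hand side subtracted; the structures of reactants and products were optimised once, at B3LYP-D3(BJ)/def2-SVP, and their harmonic frequencies come from that level too; free energy is meant at 298.15 K, with each molecule as an ideal gas at 1 atm; both reactions split one molecule into two; the entropy gained with the new free motion enters only the free energy, with a minus sign.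

The reaction energies in electronic energy are -1.5 kcal/mol (the fluoro member) and 3.9 kcal/mol (the trifluoromethyl member): a difference of 5.4 kcal/mol, and the fluoro member lies lower.

In free energy the fluoro member shows a reaction energy of -15.8 kcal/mol, the trifluoromethyl member one of -11.3 kcal/mol; the two differ by 4.5 kcal/mol, with the fluoro member the lower.

The trifluoromethyl member's reaction energy less the fluoro member's equals the energy of an exchange on paper, in which the trifluoromethyl member's reaction runs forwards and the fluoro member's backwards.

Between electronic energy and free energy the shifts in reaction energy are -14.3 kcal/mol for the fluoro member, -15.2 kcal/mol for the trifluoromethyl member; the difference reads +5.4 kcal/mol in electronic energy and +4.5 kcal/mol in free energy and so changes by 0.9 kcal/mol.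

The count for this class covers 300 pairs built from 247 reactions: this change of the kind of energy shifts a reaction energy by 14.4 kcal/mol and the difference within a pair by 0.5 kcal/mol, median sizes; in eight pairs out of ten the difference changes by at most 1.2 kcal/mol; of 215 pairs with a lower member in electronic energy, that member is still the lower in free energy in 176, the other one in 1, and the call is too close in 38; this pair is part of that count.

If the pair is a new one of this class, take the difference in free energy to be its value in electronic energy: within 1.2 kcal/mol of that value eight times out of ten; in 176 of the 215 ranked pairs the lower member stays the same; the 0.5 kcal/mol of a difference compares with 14.4 kcal/mol for a reaction energy on its own: at least double; the accuracy of the harmonic treatment is not what these counts test.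

This pair's own difference changes by 0.9 kcal/mol between the two settings, within the rule's 1.2 kcal/mol; the fluoro member stays the lower member, in electronic energy and in free energy.

How often such an estimate holds was counted on some computed cases of the class; for further cases it may hold less often.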